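The question: for the step `C[N:4]([O:6][CH:3]=O)[CH:9]=[O:1]>>C[N:4]1[O:1][CH2:9]1.O=[C:3]=[O:6]`, how high is the barrier, how long are the changing bonds at the transition state, and where along the path does that state lie?

Seeing the two ends, the forecaster thought that H3 would migrate as a hydride from the formate carbon C3 to the formyl carbon C9. It reasoned that N4-O6 would cleave in the same event to release C3 and O6 as carbon dioxide. It argued, mistakenly, that a nitrogen lone pair freed by that cleavage would close onto O1 to make the three-membered ring; with H3 moving as a hydride, the N4-O6 electrons would leave with O6, and O1 would supply the pair that closes the ring. The forecaster judged that four bonds reorganising at once through a small twisted cycle would be costly. The forecaster expected the closure of so small a ring to add further cost. It expected a barrier above that of an ordinary pericyclic hydrogen shift. The forecaster reasoned that the hydrogen should stand roughly midway between its two carbons, with C9-H3 stretched beyond a normal carbon-hydrogen bond. It argued that N4-O6 would have to be substantially broken for carbon dioxide to depart and, on its earlier mistaken premise, for the lone pair to become available, which would make that bond long. The forecaster concluded that a part-way hydride and a stretched but unsevered leaving bond would place the transition state centrally between reactant and products.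

The drawing fixes what has to change: C9-H3 and N4-O1 form, C3-H3 and N4-O6 break, C3-O6 rises to a double bond and C9-O1 drops to a single bond.

The energy comes next. What follows is electronic energy at ωB97M-V/def2-TZVP on geometries from B3LYP-D3(BJ)/def2-SVP in the gas phase wherever nothing else is named, with each barrier counted from the minimum at the reactant end of the path. For the step as a whole the calculation gives a reaction energy in electronic energy between the minima at the two ends of the path at ωB97M-V/def2-TZVP//B3LYP-D3(BJ)/def2-SVP in the gas phase that comes to 6.1 kcal/mol. Crossing the saddle point requires a barrier of 85.5 kcal/mol in electronic energy above the minimum at the reactant end of the path at ωB97M-V/def2-TZVP//B3LYP-D3(BJ)/def2-SVP in the gas phase. The blind forecast of 58.0 kcal/mol for the barrier in electronic energy above the minimum at the reactant end of the path at ωB97M-V/def2-TZVP//B3LYP-D3(BJ)/def2-SVP in the gas phase was 27.5 kcal/mol too low.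

Now the geometry of that saddle point, beginning with the migrating hydrogen. H3 on its old carbon shows C3-H3 at 1.11 Å at the reactant end of the path, and the optimised saddle structure has C3-H3 at 1.51 Å at the transition state. The same hydrogen arrives on C9 with C9-H3 at 1.10 Å at the product end of the path, and the saddle structure has C9-H3 at 1.30 Å at the transition state. The forecast of 1.35 Å for C9-H3 was 0.05 Å too long, which counts as a hit.

The link that lets carbon dioxide go comes next. The reactant has N4-O6 at 1.40 Å at the reactant end of the path, and the saddle structure has N4-O6 at 1.99 Å at the transition state. The forecast of 1.95 Å for N4-O6 was 0.04 Å too short, which counts as a hit.

The ring closure remains among the lengths. The computed structure has N4-O1 at 2.09 Å, and the ring in the product has N4-O1 at 1.48 Å at the product end of the path.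

Lengths alone leave open how far each bond has come, and bond orders address that. Bond orders are Wiberg bond orders in the IAO basis and charges are IAO charges, at B3LYP-D3(BJ)/def2-SVP. On the forming side, the bond order of C9-H3 at the transition state, 0.56, is larger than that of N4-O1, 0.40. On the breaking side, the bond order of C3-H3 at the transition state, 0.31, and that of N4-O6, 0.35, are about the same. The two remaining bonds show a C3-O6 bond order of 1.55 at the transition state and a C9-O1 bond order of 1.33.

Expressed as progress, C3-H3 has covered 65% of the way to its product bond order, and N4-O6 has covered 64% of the way to its product bond order. For the forming pair, C9-H3 has covered 60% of the way to its product bond order, and N4-O1 has covered 26% of the way to its product bond order. Along the reaction coordinate, along the path N4-O6 changes before N4-O1.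

The motion across the saddle point belongs to the hydrogen, and the structure has a single imaginary frequency of 1055i cm-1. C3-H3 makes up 61% of the stretching of the four forming and breaking bonds in the imaginary mode, and C9-H3 makes up 35% of the stretching of the four forming and breaking bonds in the imaginary mode. For the two bonds to nitrogen, N4-O6 makes up 3% of the stretching of the four forming and breaking bonds in the imaginary mode, and N4-O1 makes up 1% of the stretching of the four forming and breaking bonds in the imaginary mode.

As for the overall course of the step, the path runs in one stage, with a synchronicity of 0.83 at the transition state. The four forming and breaking bonds have made 54% of their change in bond order on average at the transition state. The blind forecast that the transition state would be central holds: the saddle point is central.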